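`Br[c:1]1[cH:2][cH:8]o[cH:3]1.CO/[CH:5]=[CH:7]/C#N>>CO[C@H:5]1[C@H:8]2O[C@H:3]([C:1](Br)=[CH:2]2)[C@@H:7]1C#N`

`N#C[c:1]1[cH:2][cH:8]o[cH:3]1.CO/[CH:5]=[CH:7]/C#N>>CO[C@@H:5]1[C@@H:8]2O[C@@H:3]([C:1](C#N)=[CH:2]2)[C@H:7]1C#N`

The two reactions drawn here belong to one class: read from left to right, each is a Diels-Alder reaction.

The single change between the two structures is the group on C1 of the furan: bromine in the bromo member, a cyano group in the cyano member. Each furan is the diene, a five-membered ring of C1, C2, C8, the ring oxygen and C3, with hydrogen on C2, C8 and C3. The partner in both members is one alkene, `CO/[CH:5]=[CH:7]/C#N`: C5 carries a methoxy group, C7 carries a cyano group of its own, and these two groups stand trans across C5-C7. Two bonds form, C8-C5 and C3-C7, at the two furan carbons that flank the oxygen. No bond is drawn as breaking. C5-C7 drops to a single bond, as do C8-C2 and C1-C3, and C2-C1 rises to a double bond. The changed group therefore stands on an atom that forms no new bond, directly next to C3, which forms one. Each product is bicyclic: a six-membered carbon ring of C3, C1, C2, C8, C5 and C7, bridged by the oxygen between C8 and C3. It keeps the changed group on C1, at one end of the remaining alkene, with the methoxy group on C5 and the cyano group on C7.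

A gap is called only where it is larger than 1.0 kcal/mol; the energies at both levels rest on the geometries optimised at B3LYP-D3(BJ)/def2-SVP; both members' barriers are counted from the separated molecules; the numbers compared are electronic energies in the gas phase. The members are compared by their endo transition states, and the exo ones are left out.

At B3LYP-D3(BJ)/def2-SVP, the bromo member has a barrier of 24.7 kcal/mol and the cyano member one of 26.9 kcal/mol; between the two lies a gap of 2.2 kcal/mol, the bromo member being the lower.

The barriers at ωB97M-V/def2-TZVP are 28.1 kcal/mol for the bromo member and 30.5 kcal/mol for the cyano member: the bromo member has the lower barrier, by 2.4 kcal/mol.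

Between B3LYP-D3(BJ)/def2-SVP and ωB97M-V/def2-TZVP the two barriers move by +3.4 kcal/mol (the bromo member) and +3.6 kcal/mol (the cyano member); the gap between the two, counted as the cyano member's barrier less the bromo member's, changes from +2.2 kcal/mol to +2.4 kcal/mol, by 0.2 kcal/mol.

With 3,504 pairs of 3,747 reactions of this class counted, the sizes of the moves have these medians: 6.8 kcal/mol for a barrier, 0.4 kcal/mol for a gap; for eight of ten gaps the move is 0.8 kcal/mol or less; the order that is called at B3LYP-D3(BJ)/def2-SVP, in 2,050 pairs, stands at ωB97M-V/def2-TZVP in 1,708, is turned round in 3 and is too close to call in 339; this pair is among those counted.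

For a further pair of this class, what the gap is at B3LYP-D3(BJ)/def2-SVP serves as the estimate at ωB97M-V/def2-TZVP, and eight of ten stay within 0.8 kcal/mol of that; against a gap's 0.4 kcal/mol, a barrier's own median move is 6.8 kcal/mol: twice as much or more; these numbers leave aside how near either level comes to the truth.

This pair's own move of the gap, 0.2 kcal/mol, lies within the 0.8 kcal/mol that covers eight cases of ten; the bromo member has the lower barrier at B3LYP-D3(BJ)/def2-SVP and at ωB97M-V/def2-TZVP alike: the order holds.

How often such an estimate holds was counted on some computed cases of the class; for further cases it may hold less often.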